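`COC(=O)[C@@]1(NC(C)=O)C[C@H:5]2[CH:9]=[CH:1][C@@H:3]1[C:4](=O)[O:8]2>>O=[C:4]=[O:8].COC(=O)[C@@]1(NC(C)=O)C[CH:5]=[CH:9][CH:1]=[CH:3]1`

`CC[C@]1(C(=O)OC)C[C@H:5]2[CH:9]=[CH:1][C@@H:3]1[C:4](=O)[O:8]2>>O=[C:4]=[O:8].CC[C@]1(C(=O)OC)C[CH:5]=[CH:9][CH:1]=[CH:3]1`

Each of the two reactions drawn here, read from left to right, is a retro-Diels-Alder loss of carbon dioxide from the bicyclic adduct of a 2-pyrone and an alkene.

Both reactions start from one bicyclic skeleton, in which three two-atom bridges join the bridgehead carbons C3 and C5. One bridge is the C1-C9 double bond, with C1 bonded to C3 and C9 bonded to C5. Another is the lactone unit, with the carbonyl carbon C4 bonded to C3 and the ring oxygen O8 bonded to C5. The remaining bridge consists of a methylene group on C5 and a quaternary carbon on C3. In both reactions the C3-C4 bond breaks and the C5-O8 bond breaks, and no bond forms between atoms that were apart. C3-C1 rises to a double bond, C9-C5 rises to a double bond and C1-C9 drops to a single bond. O8-C4 rises to a double bond, and C4 departs with O8 and its carbonyl oxygen as carbon dioxide. The quaternary carbon carries a methyl ester group in both molecules. Its other substituent is the one change: the acetamido member has an acetamido group there, attached through nitrogen, and the ethyl member has an ethyl group. This group sits on the carbon next to C3, and that carbon keeps all four of its bonds. Besides carbon dioxide, each reaction gives a cyclohexadiene ring, which keeps the methylene group and the quaternary carbon with both its substituents.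

A barrier means, for both members, the height above the reactant at its lowest located minimum; two barriers that lie 1.0 kcal/mol or less apart count as too close to call; the barriers are given in electronic energy, all of them at B3LYP-D3(BJ)/def2-SVP; the geometries come from the gas phase for both media.

The barriers in the gas phase are 28.5 kcal/mol for the acetamido member and 31.2 kcal/mol for the ethyl member: the acetamido member has the lower barrier, by 2.7 kcal/mol.

In a conductor-like polarizable continuum model of acetonitrile one finds a barrier of 27.3 kcal/mol for the acetamido member and of 29.0 kcal/mol for the ethyl member; between the two lies a gap of 1.7 kcal/mol, the acetamido member being the lower.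

Set against the gas phase, the conductor-like model of acetonitrile moves the acetamido member's barrier by -1.2 kcal/mol and the ethyl member's by -2.2 kcal/mol; with its sign, as the ethyl member's barrier less the acetamido member's, the gap reads +2.7 kcal/mol and then +1.7 kcal/mol: a move of 1.0 kcal/mol.

Taking the counted pairs of the class together, 115 pairs of 117 reactions, the sizes of the moves have these medians: 2.1 kcal/mol for a barrier, 0.3 kcal/mol for a gap; for eight of ten gaps the move is 0.5 kcal/mol or less; of the 26 pairs whose gap is called in the gas phase, the order in the conductor-like model of acetonitrile is the same in 23, the reverse in none and too close to call in 3; this pair is one of those counted.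

For a further pair of this class, the estimate of the gap in the conductor-like model of acetonitrile is the gap in the gas phase, to within 0.5 kcal/mol in eight cases of ten; a single barrier is another matter: its median move, 2.1 kcal/mol, is at least twice the gap's, 0.3 kcal/mol; these numbers leave aside how near the continuum model comes to the truth.

This pair's own move of the gap, 1.0 kcal/mol, lies beyond the 0.5 kcal/mol that covers eight cases of ten; the pair's order holds: the acetamido member has the lower barrier in the gas phase and in the conductor-like model of acetonitrile.

How often such an estimate holds was counted on some computed cases of the class; for further cases it may hold less often.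

The gas-phase barriers are better taken from ωB97M-V/def2-TZVP, which on the same geometries gives 35.6 kcal/mol for the acetamido member and 38.1 kcal/mol for the ethyl member.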